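`c1ccc([N+:7](=[CH2:6])[O-:2])cc1.N#CC[C:5]#[CH:4]>>N#CC[C:5]1=[CH:4][O:2][N:7](c2ccccc2)[CH2:6]1`

`COC(=O)C[N+:7](=[CH2:6])[O-:2].N#CC[C:5]#[CH:4]>>COC(=O)C[N:7]1[CH2:6][C:5](CC#N)=[CH:4][O:2]1`

The two reactions shown share their class: either one, taken from left to right as drawn, is a 1,3-dipolar cycloaddition of a nitrone to an alkyne.

Both reactions have the same alkyne on the left-hand side, `[CH:4]#[C:5]CC#N`, with hydrogen on its terminal carbon C4 and a cyanomethyl group on its inner carbon C5. Beside this alkyne stands `[CH2:6]=[N+:7]([O-:2])c1ccccc1` in the phenyl member and `[CH2:6]=[N+:7]([O-:2])CC(=O)OC` in the (methoxycarbonyl)methyl member. Each right-hand side is a single molecule, `N#CC[C:5]1=[CH:4][O:2][N:7](c2ccccc2)[CH2:6]1` for the phenyl member and `COC(=O)C[N:7]1[CH2:6][C:5](CC#N)=[CH:4][O:2]1` for the (methoxycarbonyl)methyl member, built on a five-membered ring of C5, C4, O2, N7 and C6. In both reactions the right-hand side has two bonds that the left-hand side lacks: C6-C5 and O2-C4. C6-N7 is a double bond on the left-hand side and a single bond on the right-hand side; C5-C4 is a triple bond on the left-hand side and a double bond on the right-hand side. Neither pair of atoms comes apart. The left-hand side carries a formal plus charge on N7 and a formal minus charge on O2, and the right-hand side carries no formal charges. The one changed group is the substituent on N7: a phenyl ring in the phenyl member, a (methoxycarbonyl)methyl group in the other. On both sides it sits directly on N7, an atom whose bonds change, attached through a ring carbon in the phenyl member and through a methylene carbon in the (methoxycarbonyl)methyl member, whose carbonyl carbon stands two bonds from N7.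

A difference of 1.0 kcal/mol or less is too close to call; above that, the lower reaction energy is the more negative or less positive one; for both members the reaction energy is taken between the separate, relaxed molecules of the two sides, right-hand side less left-hand side; the level B3LYP-D3(BJ)/def2-SVP and electronic energy are common to the four reaction energies; in the solvent model no structure is relaxed again: reactants and products stand as optimised in the gas phase.

Taken in the gas phase, the reaction energy is -56.8 kcal/mol in the phenyl member's case and -57.3 kcal/mol in the (methoxycarbonyl)methyl member's: too close to call, the difference being 0.5 kcal/mol.

In a conductor-like polarizable continuum model of acetonitrile the phenyl member shows a reaction energy of -52.1 kcal/mol, the (methoxycarbonyl)methyl member one of -50.4 kcal/mol: a difference of 1.7 kcal/mol, and the phenyl member lies lower.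

Run the (methoxycarbonyl)methyl member's reaction forwards and the phenyl member's backwards, on paper: the energy of that exchange is the (methoxycarbonyl)methyl member's reaction energy less the phenyl member's.

From the gas phase to the conductor-like model of acetonitrile, +4.7 kcal/mol is the shift of the phenyl member's reaction energy and +6.9 kcal/mol that of the (methoxycarbonyl)methyl member's; with its sign, the difference is -0.5 kcal/mol before and +1.7 kcal/mol after the change, 2.2 kcal/mol apart.

Within the class (301 counted pairs from 307 reactions), signs aside, the median is 5.4 kcal/mol for a reaction energy's shift and 0.4 kcal/mol for a difference's change, and 1.0 kcal/mol bounds the change in eight pairs out of ten; for the 193 pairs that can be ranked in the gas phase, the ranking in the conductor-like model of acetonitrile is the same in 174, reversed in none and too close to call in 19; the pairs counted for the class include this pair.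

If a further pair from the class is to be judged, the difference in the gas phase is kept as the estimate in the conductor-like model of acetonitrile, with 1.0 kcal/mol either way covering eight cases out of ten; in 174 of the 193 ranked pairs the lower member stays the same; a difference changes by 0.4 kcal/mol in the median, a reaction energy on its own shifts by 5.4 kcal/mol: at least twice as much; agreement between the two settings is counted; the accuracy of the continuum model is a separate matter.

For this pair the rule is off by 2.2 kcal/mol, a miss outside the 1.0 kcal/mol that covers eight pairs in ten; in the gas phase no lower member can be named, while in the conductor-like model of acetonitrile the phenyl member lies lower.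

How often such an estimate holds was counted on some computed cases of the class; for further cases it may hold less often.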